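In `CS[C:8]([O:5][CH2:2][C:1](C(F)(F)F)=[CH2:9])=[S:6]>>CS[C:8](=[O:5])[S:6][CH2:9][C:1](C(F)(F)F)=[CH2:2]`, the groups at the reacting atoms are a trifluoromethyl group on C1 and a methylsulfanyl group on C8. As drawn, from left to right, this step is a [3,3] rearrangement of an O-allylic thiono compound to the S-allylic thiolo compound, drawn as one step. The reactant, `[CH2:9]=[C:1]([CH2:2][O:5][C:8](=[S:6])SC)C(F)(F)F`, carries its allyl unit on oxygen: the methylene carbon C2 is bonded to O5, the terminal methylene carbon C9 is joined to C1 by a double bond, and S6 stands as a thione sulfur on C8. The product, `[CH2:2]=[C:1]([CH2:9][S:6][C:8](=[O:5])SC)C(F)(F)F`, carries the three allyl carbons on sulfur: C9 is the methylene carbon bonded to S6, C2 is the terminal methylene carbon, and O5 is the carbonyl oxygen on C8. One molecule stands on each side, and the two are isomers. One bond is new on the product side, S6-C9, and one is gone from it, O5-C2. C8-O5 rises to a double bond and S6-C8 drops to a single bond; C2-C1 rises to a double bond and C1-C9 drops to a single bond. The atoms O5, C2, C1, C9, S6 and C8 make up a ring of six atoms at the transition state, and its shape is a chair. The level is B3LYP-D3(BJ)/def2-SVP in the gas phase, for geometries and harmonic frequencies too; each reaction energy is the difference between the reactant and the product, each at its lowest located minimum: what the product side has, less what the reactant side has; throughout this class one molecule becomes another; free energies are for ideal gases at 298.15 K, each species at 1 atm. This step's reaction energy is -14.5 kcal/mol in electronic energy and -15.5 kcal/mol in free energy: a correction of -1.0 kcal/mol. By itself the entropy term is -0.5 kcal/mol: no molecule is gained or lost, so little free motion is traded for vibration or back; zero-point energy and thermal enthalpy make up the other -0.5 kcal/mol of the correction. Over 14,077 computed steps of every class in which one molecule becomes another (up to 26 non-hydrogen atoms), the correction has a median of 0.0 kcal/mol, and four in five lie between -1.7 kcal/mol and +2.8 kcal/mol; so a step of no known class is estimated by its electronic reaction energy unchanged, with 2.8 kcal/mol as the margin. In this class by itself 344 steps are counted: a median correction of -1.0 kcal/mol, with four in five from -1.8 kcal/mol to -0.2 kcal/mol; this step's own correction lies inside that range. The class's rule gives a further step's reaction energy in free energy as its electronic reaction energy less 1.0 kcal/mol, give or take 0.8 kcal/mol, as far as that range reaches from the median; the margins told here describe the correction's spread, not the reaction energy's accuracy. On this step the coarser rule adds nothing: -14.5 kcal/mol against -15.5 kcal/mol computed, 1.0 kcal/mol apart, inside the coarser rule's margin of 2.8 kcal/mol. The class's rule on this step: -14.5 kcal/mol less 1.0 kcal/mol gives -15.5 kcal/mol, which is the computed value to the tenth; here the class's rule comes nearer.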